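Two bonds have to break in `COC(=O)[c:5]1[n:9][n:3][n:6](-c2ccoc2)[n:2]1>>COC(=O)[C:5]#[N+:2][N-:6]c1ccoc1.[N:9]#[N:3]`: C5-N9 and N6-N3. Both lie in the five-membered ring, which runs C5, N9, N3, N6, N2 and back to C5. The ester group stands on C5 and the furan ring on N6. In the products as drawn, N3 and N9 leave as `N#N`, while C5 and N2 stay in `COC(=O)C#[N+][N-]c1ccoc1`, joined by a triple bond.

As drawn, from left to right, this step is a loss of dinitrogen from a 2,5-disubstituted tetrazole to a nitrile imine.

How high is the saddle point that separates these two ends? And is that height one number, or does it depend on the kind of energy quoted? The answer begins with the bare electronic energy. Unless something else is named, an energy here is an electronic energy at ωB97M-V/def2-TZVP on geometries from B3LYP-D3(BJ)/def2-SVP in the gas phase, and a barrier is counted from the reactant at its lowest located minimum. Counted in this way, the step faces a barrier of 44.5 kcal/mol in electronic energy above the reactant at its lowest located minimum at ωB97M-V/def2-TZVP//B3LYP-D3(BJ)/def2-SVP in the gas phase.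

What happens once the vibrations enter? The calculation arrives at a barrier of 40.7 kcal/mol in electronic energy with zero-point energy above the reactant at its lowest located minimum at ωB97M-V/def2-TZVP//B3LYP-D3(BJ)/def2-SVP in the gas phase.

Where does the enthalpy stand? For this kind of energy, the step has a barrier of 41.6 kcal/mol in enthalpy above the reactant at its lowest located minimum at ωB97M-V/def2-TZVP//B3LYP-D3(BJ)/def2-SVP in the gas phase.

And the free energy, with every vibration treated as harmonic? Here the computed step has a barrier of 39.2 kcal/mol in free energy (harmonic, 1 atm) above the reactant at its lowest located minimum at ωB97M-V/def2-TZVP//B3LYP-D3(BJ)/def2-SVP in the gas phase.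

What do the soft vibrations contribute to that free energy? In the treatment of low modes after Grimme, the entropy of each vibration lies between that of a harmonic oscillator and that of a free rotor, the softer the vibration the closer to the rotor, while zero-point energy and enthalpy stay harmonic. With this treatment, the step has a barrier of 39.6 kcal/mol in free energy (low modes after Grimme, 1 atm) above the reactant at its lowest located minimum at ωB97M-V/def2-TZVP//B3LYP-D3(BJ)/def2-SVP in the gas phase.

One question about the free energy remains open: what does the standard state do? With the harmonic vibrations, the other standard state gives a barrier of 39.2 kcal/mol in free energy (harmonic, 1 M) above the reactant at its lowest located minimum at ωB97M-V/def2-TZVP//B3LYP-D3(BJ)/def2-SVP in the gas phase. With the low modes treated after Grimme, that state gives a barrier of 39.6 kcal/mol in free energy (low modes after Grimme, 1 M) above the reactant at its lowest located minimum at ωB97M-V/def2-TZVP//B3LYP-D3(BJ)/def2-SVP in the gas phase.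

Where does the step lead, once the ring has opened and the two products stand at the far end of the path?

The calculation finds a 14.6 kcal/mol reaction energy in electronic energy between the minima at the two ends of the path at B3LYP-D3(BJ)/def2-SVP in the gas phase.

The step has a 17.4 kcal/mol reaction energy in electronic energy between the minima at the two ends of the path at ωB97M-V/def2-TZVP//B3LYP-D3(BJ)/def2-SVP in the gas phase.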